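`COCC[S:8][O:5][CH2:6][C:1]#[CH:9]`

C9-S8 has to be made and C6-O5 has to be broken in `COCC[S:8][O:5][CH2:6][C:1]#[CH:9]>>COCC[S@@:8]([CH:9]=[C:1]=[CH2:6])=[O:5]`. As drawn, from left to right, this step is a [2,3]-sigmatropic rearrangement of a propargylic sulfenate to an allenyl sulfoxide.

What does the reactant hold at its reacting atoms? S8 has two neighbours, each joined by a single bond: O5 and a chain of two methylene carbons that ends in a methoxy group. O5 links S8 to C6. C6 is a methylene carbon, and a single bond joins it to C1. C1 and C9 share the triple bond of a terminal alkyne, and C9 bears one hydrogen. The carbon side of the molecule carries no substituent.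

Which atoms take part in the change? Five atoms do: S8, O5, C6, C1 and C9. The chain with the methoxy group stays on S8, and none of its bonds changes as drawn. At the saddle point, the reacting atoms form a ring of five atoms.

What happens to the bonds between these atoms beyond the one made and the one broken? C1-C6 rises to a double bond. O5-S8 rises to a double bond. C9-C1 drops from a triple to a double bond.

What is new in the product? The carbon unit now hangs on sulfur through C9, and C9, C1 and C6 form an allene with a methylene end at C6. S8 bears O5, C9 and the methoxy chain, and it is drawn as a stereocentre. O5 is bonded to S8 alone.

Counted from the reactant at its lowest located minimum: electronic energies, gas phase, geometries from B3LYP-D3(BJ)/def2-SVP throughout. 25.1 kcal/mol at B3LYP/def2-SVP, 22.8 kcal/mol at B3LYP-D3(BJ)/def2-SVP: this step's barrier moves by -2.3 kcal/mol between the two. That move has a median of -2.3 kcal/mol in its class (42 steps computed alike) and runs from -4.0 kcal/mol to -0.5 kcal/mol in eight of ten: this step lies inside that span. What to allow for on a next step of this class computed alike: 1.8 kcal/mol around the barrier at B3LYP/def2-SVP with the class's median added, as in eight of ten or more of these steps. On this step itself 25.1 kcal/mol with the median added gives 22.8 kcal/mol, 0.0 kcal/mol from the 22.8 kcal/mol at B3LYP-D3(BJ)/def2-SVP: within that allowance; with nothing added the two barriers lie 2.3 kcal/mol apart; this step is one of the 42 steps counted.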